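Which bonds must be made and broken in `Fc1ccccc1[C:6](/[CH:4]=[CH:3]\[CH:1]=[CH2:8])=[O:7]>>Fc1ccccc1[C:6]1=[CH:4][CH:3]=[CH:1][CH2:8][O:7]1`, and what sits at the reacting atoms? C8-O7 is the one bond to be made, and no bond breaks; the other changes are changes of order. The step drawn here, read from left to right, is a 6 pi electrocyclic ring closure. The reactant `[CH2:8]=[CH:1]/[CH:3]=[CH:4]\[C:6](=[O:7])c1ccccc1F` is an open-chain ketone whose carbonyl carbon C6 carries O7, a benzene ring with fluorine on the carbon next to the point of attachment, and the chain C4, C3, C1, C8. C3-C4 is a double bond drawn with C6 and C1 on the same side, and C8 is the terminal methylene carbon of the second double bond, C8-C1. C1, C3 and C4 each carry one hydrogen. In the closure C6-O7 drops to a single bond, C4-C6 rises to a double bond, C3-C4 drops to a single bond, C1-C3 rises to a double bond and C8-C1 drops to a single bond. The product `Fc1ccccc1[C:6]1=[CH:4][CH:3]=[CH:1][CH2:8][O:7]1` is a six-membered ring of O7, C6, C4, C3, C1 and C8, with oxygen as its only heteroatom and C8 as its one methylene carbon, bonded to O7. Nothing was optimised in a solvent model: the gas-phase geometries are kept, and the energy in such a model is computed on them as they are; as its zero a barrier has the reactant at its lowest located minimum; the barriers told here are electronic energies, all at B3LYP-D3(BJ)/def2-SVP. In a conductor-like polarizable continuum model of acetonitrile this step's barrier is 22.4 kcal/mol; in the SMD (solvation model based on density) continuum model of acetonitrile it is 21.7 kcal/mol: the change of model shifts the barrier by -0.7 kcal/mol. Across the 134 steps counted in this class, this change of model moves the barrier by -0.7 kcal/mol in the median; -0.9 kcal/mol to -0.5 kcal/mol covers eight of ten steps; this step is one of the counted; it lies within that span. Where a further step of this class comes in, take 0.7 kcal/mol off the value in the conductor-like model of acetonitrile, and the result estimates that step's barrier in the SMD model of acetonitrile, plus or minus 0.2 kcal/mol, the span's greatest distance from the median; the margin tells how well the one model's barrier can stand in for the other's, nothing on either model's accuracy. For the step at hand, 22.4 kcal/mol less 0.7 kcal/mol gives 21.7 kcal/mol, the very value computed in the SMD model of acetonitrile, to the tenth; with nothing taken off the gap would be 0.7 kcal/mol.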